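`C[B:4](C)[C@H:1]1[CH:5]=[CH:2][CH:3]=[C:6]1c1ccc(F)cc1`

In this step B4-C5 forms and B4-C1 breaks, and you read both off the reaction as drawn: `C[B:4](C)[C@H:1]1[CH:5]=[CH:2][CH:3]=[C:6]1c1ccc(F)cc1>>C[B:4](C)[C@@H:5]1[CH:1]=[C:6](c2ccc(F)cc2)[CH:3]=[CH:2]1`. The step drawn here, read from left to right, is a [1,5]-sigmatropic shift of a boryl group around a cyclopentadiene ring.

What is the reactant? It is a five-membered carbon ring: go round it and you meet C1, C5, C2, C3 and C6, and C6 is bonded back to C1. C1 is the one saturated ring carbon. It carries a hydrogen and the boron atom B4, and B4 carries two methyl groups, which gives boron three bonds, all of them to carbon. The two double bonds of the ring are C5-C2 and C3-C6. C5, C2 and C3 each bear one hydrogen, and C6 bears a para-fluorophenyl group.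

Where does the boron go? C1 has two ring neighbours, C6 with its aryl group and C5 with its hydrogen, and the boron goes to C5. What happens to the double bonds of the ring? Each of them moves along by one position. C5-C2 drops to a single bond, and so does C3-C6. C2-C3 rises to a double bond, and so does C1-C6.

What is new in the product? C5 is now the saturated ring carbon, with its hydrogen and the dimethylboryl group, and C1 is a ring carbon with one hydrogen that separates C5 from the aryl-bearing C6. The two methyl groups stay on B4, and the para-fluorophenyl group stays on C6.

Geometries from B3LYP-D3(BJ)/def2-SVP; on them electronic energies in the gas phase, barriers from the reactant at its lowest located minimum. This step's barrier is 4.6 kcal/mol at B3LYP-D3(BJ)/def2-SVP and 3.6 kcal/mol at ωB97M-V/def2-TZVP: it moves by -1.0 kcal/mol. That move has a median of -1.2 kcal/mol in its class (44 steps computed alike) and runs from -2.3 kcal/mol to -0.5 kcal/mol in eight of ten: this step lies inside that span. What to allow for on a next step of this class computed alike: 1.1 kcal/mol around the barrier at B3LYP-D3(BJ)/def2-SVP with the class's median added, as in eight of ten or more of these steps. For this step the sum is 3.4 kcal/mol and the barrier at ωB97M-V/def2-TZVP 3.6 kcal/mol: 0.2 kcal/mol apart, within the allowance; with nothing added the two barriers lie 1.0 kcal/mol apart; this step is one of the 44 steps counted.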